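`COC(OC)/[C:2](C)=[S+:6]/[O-:5].FC(F)(F)[C:1]#[CH:9]`

What happens bond by bond when this sulfine meets the alkyne, and how high is the climb?

Start with the ring of atoms in which the bonds change: there are five of them, C2, S6, O5, C1 and C9. Here is the reaction as drawn, with those atoms labelled: `COC(OC)/[C:2](C)=[S+:6]/[O-:5].FC(F)(F)[C:1]#[CH:9]>>COC(OC)[C@:2]1(C)[S:6][O:5][C:1](C(F)(F)F)=[CH:9]1`. Three of the five, C2, S6 and O5, come from the sulfine and form a chain. C2 is double-bonded to S6, and S6 is bonded to O5. S6 carries the formal positive charge and O5 the formal negative one. C2 also bears a methyl group and a dimethoxymethyl group. The other two ring atoms are the alkyne carbons: C1 carries the trifluoromethyl group and C9 a hydrogen.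

The step drawn here, read from left to right, is a 1,3-dipolar cycloaddition of a sulfine (a thiocarbonyl oxide) to an alkyne.

Now compare the two sides of the drawing and list what must change. Two new bonds form, C2-C9 and O5-C1, and these join the ends of the chain to the two alkyne carbons, so a ring closes. C2-S6 drops to a single bond. C9-C1 is drawn as a triple bond on the left and as a double bond on the right. On the right, C2 has four single bonds, to S6, to C9, to the methyl group and to the dimethoxymethyl group.

That leaves some questions open. Where on the path does the transition state lie? How high is it? And do the two new bonds change together or one after the other?

We need two conventions to follow the path. The level is B3LYP-D3(BJ)/def2-SVP in the gas phase and the energies are given in electronic energy, unless something else is named; a barrier is counted from the complex of the two partners. Further, by bond order is meant the Wiberg bond order in the IAO basis, by charge the IAO charge.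

Now walk along the path from the reactant end. The atoms to watch are two pairs, C2 with C9 and O5 with C1. In the calculated path, 4% into the stretch of the path in which the bonds change, the electronic energy at B3LYP-D3(BJ)/def2-SVP in the gas phase stands at 9.7 kcal/mol above the complex of the two partners; C2-C9 is 2.57 Å long (bond order 0.07), O5-C1 is 2.51 Å long (0.07).

Next comes the energy maximum. Where on the path does that maximum lie? The transition state comes at 39% of the stretch of the path in which the bonds change, and judged by how far the bond changes have come, the transition state is early.

How high is that maximum? The saddle point presents a barrier of 17.9 kcal/mol in electronic energy above the complex of the two partners at B3LYP-D3(BJ)/def2-SVP in the gas phase. Next to that comes a barrier of 25.7 kcal/mol in electronic energy above the complex of the two partners at ωB97M-V/def2-TZVP//B3LYP-D3(BJ)/def2-SVP in the gas phase.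

Now take the two new bonds one at a time. C2-C9 is half changed at 49% of the stretch of the path in which the bonds change, and O5-C1 is half changed at 57% of that stretch.

How many stages does the path have? The path has a single stage.

Past the transition state, return to the same two pairs of atoms. Next along the path, 75% into the stretch of the path in which the bonds change, the electronic energy at B3LYP-D3(BJ)/def2-SVP in the gas phase stands at 8.8 kcal/mol below the complex of the two partners; C2-C9 is 1.78 Å long (bond order 0.85), O5-C1 is 1.73 Å long (0.79). At 75% of that stretch the path is not yet at its end: the energy there lies 49.9 kcal/mol above the minimum at the product end of the path. The step has a -58.7 kcal/mol reaction energy in electronic energy between the minima at the two ends of the path at B3LYP-D3(BJ)/def2-SVP in the gas phase. A basis as small as def2-SVP describes oxidised sulfur poorly. This step's reaction energy is better taken from ωB97M-V/def2-TZVP, which on the same geometries gives -49.6 kcal/mol.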